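The groups at the reacting atoms can be read straight from the drawing: `C/[N:5]=[N+:7](\C)[N-:3]C(=O)C(F)(F)F.C=CC[CH:9]=[CH2:4]>>C=CC[C@H:9]1[N:5](C)[N:7](C)[N:3](C(=O)C(F)(F)F)[CH2:4]1`. The step drawn here, read from left to right, is a 1,3-dipolar cycloaddition of an azimine to an alkene.

The azimine is an open chain of three nitrogens, N5, N7 and N3. N5 carries a methyl group and is double-bonded to N7. N7 carries a methyl group of its own and the formal positive charge, and a single bond joins it to N3. N3 carries the formal negative charge and is bonded directly to the carbonyl carbon of a trifluoroacetyl group.

The partner is a diene of five carbons, with one methylene group between its two double bonds. The double bond that reacts is the one between C9 and C4. C9 bears one hydrogen and an allyl group, and C4 is a methylene end.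

The product side is a single molecule with no formal charges, built on a saturated five-membered ring of three nitrogens and two carbons. The ring runs N3, N7, N5, C9, C4 and closes back to N3. Two bonds form: N5-C9 is a new bond, and N3-C4 is a new bond. N5-N7 drops to a single bond. C9-C4 drops to a single bond. C9 is drawn as a stereocentre, with one configuration given.

All energies are electronic energies in the gas phase; the geometries come from B3LYP-D3(BJ)/def2-SVP and stay the same at both levels; a reaction energy is the difference between the separate, relaxed molecules of the two sides. This step's reaction energy is -45.6 kcal/mol at B3LYP-D3(BJ)/def2-SVP and -45.7 kcal/mol at ωB97M-V/def2-TZVP; the shift is -0.1 kcal/mol. Among the 232 steps counted for this class, the median shift is -1.5 kcal/mol, with eight of ten between -2.9 kcal/mol and -0.2 kcal/mol; among those counted, this step lies over that span. Given a further step of the class, the class's rule gives its reaction energy at ωB97M-V/def2-TZVP as the one at B3LYP-D3(BJ)/def2-SVP less 1.5 kcal/mol, allowing 1.4 kcal/mol, as far as that span reaches from the median; the margin is on the shift between the two levels alone, not on how accurate either level is. Applied to this step, the rule turns -45.6 kcal/mol into -47.1 kcal/mol (less 1.5 kcal/mol); the value computed at ωB97M-V/def2-TZVP is -45.7 kcal/mol, a gap of 1.4 kcal/mol, inside the margin; since the margin is the span's longer side, a step beyond the end nearer the median can still lie inside it.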